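The reactant end of the path holds two molecules, a six-membered ring with three nitrogens and a terminal alkyne, and the step as drawn runs `COC(=O)O[c:8]1nc[cH:2][n:6][n:1]1.Fc1ccccc1[C:4]#[CH:7]>>COC(=O)O[c:8]1nc[cH:2][c:4](-c2ccccc2F)[cH:7]1.[N:6]#[N:1]`. In the ring, C8 is bonded to N1, N1 to N6 and N6 to C2; the third nitrogen and another ring carbon, which carries hydrogen, link C2 back to C8. C2 carries hydrogen too. C8 also carries an oxygen, and that oxygen leads on to a carbonyl carbon with a methoxy group. In the alkyne, C7 carries hydrogen and C4 carries a benzene ring with fluorine on the carbon next to the point of attachment. The step drawn here, read from left to right, is a Diels-Alder reaction of a triazine or pyridazine with an alkyne in which dinitrogen leaves in the same kinetic step. From the saddle point the path followed at this level leads down to the aromatic ring and dinitrogen and passes the bicyclic adduct's geometry without stopping at a minimum.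

The drawn structures name the bonds at stake. Two bonds form, C8-C7 and C2-C4, and two break, C8-N1 and N6-C2. The new six-membered ring holds C8, C7, C4 and C2 along with one nitrogen and one more carbon. The carbonate group stays on C8 and the fluorinated benzene ring stays on C4. N1 and N6 leave as dinitrogen. From here on, unless the sentence names something else, read every energy as electronic energy at B3LYP-D3(BJ)/def2-SVP in the gas phase and every barrier as measured from the complex of the two partners. Likewise, the bond orders are of Wiberg's kind, in the IAO basis and the charges are IAO charges.

Where on the path does the transition state lie? The transition state is reached at 15% of the stretch of the path in which the bonds change. The atoms to look at are the ring carbons C8 and C2 and the alkyne carbons C7 and C4: once 15% of the stretch of the path in which the bonds change lies behind, the electronic energy at B3LYP-D3(BJ)/def2-SVP in the gas phase has come to 29.1 kcal/mol above the complex of the two partners; C8-C7 measures 2.06 Å (bond order 0.39), C2-C4 measures 2.26 Å (0.29), C8-N1 measures 1.39 Å (1.18), N6-C2 measures 1.38 Å (1.28).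

How high is that saddle point? The calculation assigns it a barrier of 29.1 kcal/mol in electronic energy above the complex of the two partners at B3LYP-D3(BJ)/def2-SVP in the gas phase. Beside it stands a barrier of 30.3 kcal/mol in electronic energy above the complex of the two partners at ωB97M-V/def2-TZVP//B3LYP-D3(BJ)/def2-SVP in the gas phase.

How far have the four bonds come at that saddle point? At the transition state the four forming and breaking bonds stand, on average, at 21% of their change in bond order; under 40% counts as early and over 60% as late, so it is early; the per cent of the stretch measures something else, the place on the way.

Do the four bonds change together or one after the other? Along the path C8-N1 lags behind C8-C7, and along the path N6-C2 lags behind C2-C4. At C8, C8-C7 has made half of its change by 24% of the stretch of the path in which the bonds change, and C8-N1 has made half of its change by 67% of that stretch. At C2, C2-C4 has made half of its change by 30% of that stretch, and N6-C2 has made half of its change by 69% of that stretch. The path runs in two stages through a single transition state, with no minimum between them.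

Then the bonds to look at are C8-N1 and N6-C2, which tie N1 and N6 to the ring carbons: once 99% of the stretch of the path in which the bonds change lies behind, the electronic energy at B3LYP-D3(BJ)/def2-SVP in the gas phase has come to 56.5 kcal/mol below the complex of the two partners; C8-C7 measures 1.42 Å (bond order 1.29), C2-C4 measures 1.42 Å (1.31), C8-N1 measures 2.30 Å (0.08), N6-C2 measures 2.33 Å (0.09). The path goes on beyond the point at 99% of that stretch: the energy there is still 36.4 kcal/mol above the minimum at the product end of the path. Over the whole path the calculation has a -92.9 kcal/mol reaction energy in electronic energy between the minima at the two ends of the path at B3LYP-D3(BJ)/def2-SVP in the gas phase.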